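In `CS(=O)(=O)[N:5]=[N+:9]=[N-:6]` the methanesulfonyl group sits on N5, the azide chain runs on through the central N9, and N6 stands at the free end. In `C[C:1]#[C:2]c1ccoc1` the triple bond joins C1 to C2. C1 bears a methyl group, and C2 bears a furan ring attached through a ring carbon that is not adjacent to the ring oxygen. Either end of the azide can meet either end of the alkyne, and this opens a fork with two paths. Path 2 is drawn as `CS(=O)(=O)[N:5]=[N+:9]=[N-:6].C[C:1]#[C:2]c1ccoc1>>CS(=O)(=O)[n:5]1[n:9][n:6][c:1](C)[c:2]1-c1ccoc1`: N5-C2 forms and N6-C1 forms. Path 1 is drawn as `CS(=O)(=O)[N:5]=[N+:9]=[N-:6].C[C:1]#[C:2]c1ccoc1>>CS(=O)(=O)[n:5]1[n:9][n:6][c:2](-c2ccoc2)[c:1]1C`: N5-C1 forms and N6-C2 forms. Each product is a five-membered ring of three nitrogens and two carbons. The product of path 2, `C[c:1]1[n:6][n:9][n:5](S(C)(=O)=O)[c:2]1-c1ccoc1`, has the furan ring on the ring carbon beside the sulfonyl-bearing nitrogen and the methyl group on the neighbouring ring carbon. The product of path 1, `C[c:1]1[c:2](-c2ccoc2)[n:6][n:9][n:5]1S(C)(=O)=O`, has these two groups exchanged: the methyl group stands on C1 beside N5, and the furan ring stands on C2 beside N6. The same atoms take part on both paths, and the difference lies in which nitrogen meets which carbon.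

The forecaster reasoned that the sulfonyl group would pull electron density out of the azide. It reasoned that the main orbital interaction would then join the filled orbital of the alkyne to the empty orbital of the azide. The forecaster thought that N6 would be the electrophilic end and that N5 would be deactivated toward bonding with an electron-rich carbon. It argued that the furan ring would donate into the triple bond. The forecaster expected that C1 would then have the larger coefficient in the filled orbital and would act as the nucleophilic carbon. It judged that C2 would tolerate the bond to N5 better. The forecaster reasoned that N6 should then go to C1 and N5 to C2, the pairing of path 2. The forecaster thought that path 1 would gain nothing electronically. The forecaster expected that path 2 would have the lower barrier.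

Unless something else is named, an energy here is an electronic energy at ωB97M-V/def2-TZVP on geometries from B3LYP-D3(BJ)/def2-SVP in the gas phase and a barrier is counted from the separated molecules. The blind forecast that path 2 would have the lower barrier does not hold: the barrier in electronic energy above the separated molecules at ωB97M-V/def2-TZVP//B3LYP-D3(BJ)/def2-SVP in the gas phase on path 1, 20.6 kcal/mol, and that on path 2, 20.9 kcal/mol, are about the same. Bond orders are Wiberg bond orders in the IAO basis and charges are IAO charges, at B3LYP-D3(BJ)/def2-SVP.

The saddle points come next, each with its own pairing of atoms. Path 1 brings N5 up to C1 and N6 up to C2, and in the optimised structure N5-C1 at the transition state of path 1, 2.28 Å, is longer than N6-C2, 2.14 Å. Path 2 brings N5 up to C2 and N6 up to C1, and in its computed structure N6-C1 at the transition state of path 2, 2.03 Å, is shorter than N5-C2, 2.34 Å.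

For the two saddle points side by side, the barrier in electronic energy above the separated molecules at ωB97M-V/def2-TZVP//B3LYP-D3(BJ)/def2-SVP in the gas phase of path 2 and that of path 1 lie 0.3 kcal/mol apart, which counts as about the same. Path 1 and path 2 lie too close to name a winner.

As for position along the reaction coordinate, the transition state is early in both paths. At the sulfonyl-bearing nitrogen, the charge on N5 at the transition state of path 1, -0.49 e, and that at the transition state of path 2, -0.49 e, are about the same. At the free end of the azide the calculation has a charge of -0.11 e on N6 at the transition state of path 1 and a charge of -0.13 e on N6 at the transition state of path 2. The alkyne carbons of path 1 show a charge of 0.03 e on C1 at the transition state of path 1 and a charge of -0.07 e on C2. Those of path 2 show a charge of 0.00 e on C2 at the transition state of path 2 and a charge of -0.02 e on C1.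

On the product side, the reaction energy in electronic energy between the separate, relaxed molecules of the two sides at ωB97M-V/def2-TZVP//B3LYP-D3(BJ)/def2-SVP in the gas phase on path 2, -63.3 kcal/mol, is higher than that on path 1, -64.8 kcal/mol. In the second pair of barriers from the calculation, the barrier in electronic energy above the separated molecules at B3LYP-D3(BJ)/def2-SVP in the gas phase on path 2, 13.1 kcal/mol, is lower than that on path 1, 14.4 kcal/mol.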